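Question: what barrier does the step `C[C:4](=[CH2:2])[C:8](F)=[CH2:7].COC(=O)OC[CH:5]=[O:6]>>COC(=O)OC[C@@H:5]1[CH2:7][C:8](F)=[C:4](C)[CH2:2][O:6]1` have at each level of theory applied to its saddle point?

Two bonds have to be made, C7-C5 and C2-O6. No bond has to be broken outright: C5-O6 drops to a single bond, C7-C8 and C4-C2 each drop to a single bond, and C8-C4 rises to a double bond. The step drawn here, read from left to right, is a hetero-Diels-Alder reaction of a diene with a heterodienophile. The methylene end C7 of the diene joins C5, the aldehyde carbon, and the other methylene end C2 joins the oxygen O6. C4 carries the methyl group, C8 the fluorine, and C5 the side chain with the methyl carbonate. The product as drawn is a ring of six atoms, running O6, C2, C4, C8, C7, C5, with a double bond between C4 and C8.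

The saddle point and the minima on both sides were optimised at B3LYP-D3(BJ)/def2-SVP in the gas phase; each other level is a single point on those geometries. At that saddle point the reacting atoms form a ring of six atoms, and the shape is exo. Three questions are open. How high is the barrier at each level? What reaction energy belongs to each level? How large are the shifts against the level of the geometry?

For the energies, here the level is B3LYP-D3(BJ)/def2-SVP in the gas phase, energies are told in electronic energy and a barrier is measured from the separated molecules, save where something else is named. The optimised saddle point carries a 16.8 kcal/mol barrier at B3LYP-D3(BJ)/def2-SVP in the gas phase, in electronic energy, above the separated molecules. The first single point yields a 24.7 kcal/mol barrier at B3LYP/def2-SVP//B3LYP-D3(BJ)/def2-SVP in the gas phase, in electronic energy, above the separated molecules. The second single point yields a 20.0 kcal/mol barrier at ωB97X-D/def2-SVP//B3LYP-D3(BJ)/def2-SVP in the gas phase, in electronic energy, above the separated molecules.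

Now the reaction energies, taken between the two sides of the drawn step. The optimised structures carry a reaction energy of -30.2 kcal/mol at B3LYP-D3(BJ)/def2-SVP in the gas phase, in electronic energy, between the separate, relaxed molecules of the two sides. The first single point comes to a reaction energy of -23.5 kcal/mol at B3LYP/def2-SVP//B3LYP-D3(BJ)/def2-SVP in the gas phase, in electronic energy, between the separate, relaxed molecules of the two sides. The second comes to a reaction energy of -35.5 kcal/mol at ωB97X-D/def2-SVP//B3LYP-D3(BJ)/def2-SVP in the gas phase, in electronic energy, between the separate, relaxed molecules of the two sides.

What remains is the shift of each barrier against the level of the geometry. At B3LYP-D3(BJ)/def2-SVP, in electronic energy, the D3(BJ) dispersion term lowers the barrier, counted from the separated molecules, by 7.9 kcal/mol. For the second single point, in electronic energy in the gas phase, the change from B3LYP-D3(BJ)/def2-SVP to ωB97X-D/def2-SVP//B3LYP-D3(BJ)/def2-SVP raises the barrier, counted from the separated molecules, by 3.2 kcal/mol.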